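Which ring of atoms carries the bond changes of the step `CC(C)[S@:8](=[O:1])[S:2][CH2:6]c1ccc(Cl)cc1>>CC(C)[S:8][OH:1].Clc1ccc([CH:6]=[S:2])cc1`, and what does the barrier of this step come to? The step drawn here, read from left to right, is a syn elimination of a thiosulfinate over five centres, giving a thiocarbonyl compound and a sulfenic acid. At the saddle point the reacting atoms form a ring of five: C6, S2, S8, O1 and H6. In the reactant, S8 carries an isopropyl group, a drawn double bond to O1 and a single bond to S2, and its configuration is defined as drawn. S2 links S8 to C6, a methylene carbon that bears a para-chlorophenyl ring and two hydrogens, of which H6 is the one that reacts. The H6-C6 bond breaks, the S2-S8 bond breaks, and the new H6-O1 bond forms. C6-S2 rises to a double bond, and S8-O1 drops to a single bond. Two molecules result: the sulfenic acid `CC(C)[S:8][OH:1]`, in which O1 now bears the former H6, and the thiocarbonyl compound `[S:2]=[CH:6]c1ccc(Cl)cc1`, in which C6 now bears one hydrogen and the double bond to S2. One level throughout, B3LYP-D3(BJ)/def2-SVP, gas phase, geometries and harmonic frequencies included; in this class one molecule passes through the saddle point; each barrier is taken from the reactant at its lowest located minimum. Vibrations keep half a quantum each even at absolute zero: the zero-point energy; its change on the way to the saddle point goes into the barrier. The correction of -3.4 kcal/mol carries this step's electronic barrier, 15.5 kcal/mol, to the barrier with zero-point energy, 12.1 kcal/mol. Four in five of 96 counted steps of the class show a correction from -3.9 kcal/mol to -3.3 kcal/mol, median -3.5 kcal/mol; this step's correction lies inside that range. Once 3.5 kcal/mol was taken off, the electronic barrier came within the margin, 0.4 kcal/mol, of the barrier with zero-point energy in at least four of five counted steps; estimate a further step likewise. Applied here the rule yields 12.0 kcal/mol, the calculation 12.1 kcal/mol; that leaves 0.1 kcal/mol, which is inside the margin. Oxidised sulfur needs a larger basis than def2-SVP. This step's electronic barrier is better taken from ωB97M-V/def2-TZVP, which on the same geometries gives 26.7 kcal/mol.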